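Look at the ring as drawn before you think about any energy. The reactant `c1cn[n:5][cH:4]c1` is a six-membered ring with two nitrogen atoms side by side. C4 is the ring carbon joined directly to N5, and it carries H4. N5 itself carries no hydrogen in the reactant. Now look at the product, `c1[cH+]c[c-:4][nH:5]n1`. What has happened to H4? It sits on N5, and C4 is drawn with a negative formal charge, while a positive formal charge is drawn on a ring carbon across from N5. So the step is a move of one hydrogen between two neighbouring ring atoms: C4-H4 breaks and N5-H4 forms, and every other atom keeps its neighbours.

You can now put the questions. How high is the saddle point for this move? How does the number depend on the level that you name with it? A word on the bookkeeping comes before any number: energies are given in electronic energy at B3LYP-D3(BJ)/def2-SVP in the gas phase, unless something else is named, and a barrier is counted from the minimum at the reactant end of the path. The saddle point and the minima on both sides of it were optimised at that level, and each other level is a single point on those structures.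

Take the barriers in turn, starting with the level of the geometries. For the move of H4 the calculation finds that on the geometries optimised at B3LYP-D3(BJ)/def2-SVP, the saddle point's and those of the minima on both sides, the barrier in electronic energy above the minimum at the reactant end of the path in the gas phase comes to 83.2 kcal/mol at B3LYP-D3(BJ)/def2-SVP, 83.0 kcal/mol at B3LYP/def2-SVP, 84.4 kcal/mol at M06-2X/def2-TZVP and 84.1 kcal/mol at ωB97M-V/def2-TZVP.

What about the energy of the product end? At the level of the geometries the step has a reaction energy in electronic energy between the minima at the two ends of the path at B3LYP-D3(BJ)/def2-SVP in the gas phase that comes to 34.0 kcal/mol. Next comes a reaction energy in electronic energy between the minima at the two ends of the path at B3LYP/def2-SVP//B3LYP-D3(BJ)/def2-SVP in the gas phase that comes to 33.9 kcal/mol. Then you have a reaction energy in electronic energy between the minima at the two ends of the path at M06-2X/def2-TZVP//B3LYP-D3(BJ)/def2-SVP in the gas phase that comes to 34.4 kcal/mol. The fourth level gives a reaction energy in electronic energy between the minima at the two ends of the path at ωB97M-V/def2-TZVP//B3LYP-D3(BJ)/def2-SVP in the gas phase that comes to 33.3 kcal/mol.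

Now the shifts of the barrier, in the same order of levels. What does the dispersion term do? Here at B3LYP-D3(BJ)/def2-SVP, in electronic energy, the D3(BJ) dispersion term moves the barrier, counted from the minimum at the reactant end of the path, by 0.2 kcal/mol, which counts as about the same. For the next level, in electronic energy in the gas phase, the change from B3LYP-D3(BJ)/def2-SVP to M06-2X/def2-TZVP//B3LYP-D3(BJ)/def2-SVP raises the barrier, counted from the minimum at the reactant end of the path, by 1.2 kcal/mol. And for the remaining one, in electronic energy in the gas phase, the change from B3LYP-D3(BJ)/def2-SVP to ωB97M-V/def2-TZVP//B3LYP-D3(BJ)/def2-SVP moves the barrier, counted from the minimum at the reactant end of the path, by 0.9 kcal/mol, which counts as about the same.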